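Which bonds are made and which are lost in the step `C[C:4]#[N+:2][S-:8].C[N:7]=[CH2:5]>>C[C:4]1=[N:2][S:8][CH2:5][N:7]1C`? A methyl group sits on C4 of `C[C:4]#[N+:2][S-:8]`, and a methyl group sits on N7 of `[CH2:5]=[N:7]C`; C5 carries two hydrogens, and S8 is a terminal atom bonded to N2 alone. As drawn, from left to right, this step is a 1,3-dipolar cycloaddition of a nitrile sulfide to an imine. The left side holds two molecules. In `C[C:4]#[N+:2][S-:8]`, C4 is triply bonded to N2, which bears a formal positive charge, and S8 bears a formal negative charge. In `C[N:7]=[CH2:5]`, N7 is doubly bonded to C5. The right side holds one molecule, `C[C:4]1=[N:2][S:8][CH2:5][N:7]1C`, a neutral five-membered ring. Two bonds form: C4-N7 and S8-C5. C4-N2 is drawn triple on the left and double on the right. N7-C5 drops to a single bond. On the product side, N7 has three carbon neighbours: C4, C5 and its methyl carbon. C5 stands between S8 and N7. Reaction energies are differences between the separate, relaxed molecules of the two sides; both levels are run on one set of geometries, from B3LYP-D3(BJ)/def2-SVP; the energies are electronic, in the gas phase. The reaction energy of this step is -44.1 kcal/mol at M06-2X/def2-TZVP, -48.3 kcal/mol at ωB97M-V/def2-TZVP: a shift of -4.2 kcal/mol. Among the 69 steps counted for this class, the median shift is -4.5 kcal/mol and eight of ten fall between -5.3 kcal/mol and -3.7 kcal/mol; among those counted, this step lies inside that span. With a further step of this class in hand, take 4.5 kcal/mol off its reaction energy at M06-2X/def2-TZVP to estimate the one at ωB97M-V/def2-TZVP, allowing 0.8 kcal/mol, that span's farthest reach from its median; it is the shift's spread that the margin measures: how near either level comes to the true value is another matter. Applied to this step, the rule turns -44.1 kcal/mol into -48.6 kcal/mol (less 4.5 kcal/mol); the calculation at ωB97M-V/def2-TZVP has -48.3 kcal/mol, a gap of 0.3 kcal/mol, inside the margin.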